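A: Start with what is drawn. The reactant is `[H]/[O+:3]=[C-:5]/[CH:1](CN=O)[CH3:4]`. C5 carries a formal negative charge and is joined to two atoms only: O3, which bears a hydrogen and a formal positive charge, and C1. C1 is a saturated carbon with one hydrogen, the methyl group C4, and a methylene group that leads on to the nitroso group.

B: And the product?

A: `O=NC/[CH:1]=[C:5](\[OH:3])[CH3:4]`. The methyl carbon C4 now sits on C5. C1 keeps its hydrogen and the methylene arm, and O3 is drawn as a plain hydroxyl group on C5.

B: So the methyl group moves from one carbon to its neighbour. Name the bonds.

A: C4-C5 forms. C4-C1 breaks. In the drawings C5-C1 rises to a double bond and C5-O3 drops to a single bond. C1, C4 and C5 make up a three-membered ring at the transition state, and C5-O3 lies outside that ring.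

B: Then my questions. Where on the path does the transition state lie? How high is it? And where does the methyl carbon stand between its two partners at points along the way?

A: Two conventions, before any value. For the energies, the level is B3LYP-D3(BJ)/def2-SVP in the gas phase and the energies are given in electronic energy, unless something else is named; a barrier is counted from the minimum at the reactant end of the path. For the bonding, the charges are IAO charges and the bond orders are of Wiberg's kind, in the IAO basis.

B: Fine. Take a point on the way up and look at the two distances from C4.

A: There, at 25% of the stretch of the path in which the bonds change the electronic energy at B3LYP-D3(BJ)/def2-SVP in the gas phase is 19.4 kcal/mol above the minimum at the reactant end of the path, with C4-C5 at 2.02 Å (bond order 0.22), C4-C1 at 1.70 Å (0.82).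

B: Now the top. Where is it?

A: In the calculation, the transition state comes at 54% of the stretch of the path in which the bonds change. As for its character, judged by how far the bond changes have come, the transition state is central.

B: What of the two bonds to C4 in that region?

A: The computed bond orders locate each one: C4-C5 reaches half of its change at 52% of the stretch of the path in which the bonds change, and C4-C1 reaches half of its change at 53% of that stretch.

B: Is there any stop on the way, some resting place with the methyl group bridging?

A: The path runs in one stage.

B: The height, then.

A: The saddle point stands for a 31.6 kcal/mol barrier in electronic energy above the minimum at the reactant end of the path at B3LYP-D3(BJ)/def2-SVP in the gas phase. A second functional on the same geometries yields a 32.0 kcal/mol barrier in electronic energy above the minimum at the reactant end of the path at ωB97M-V/def2-TZVP//B3LYP-D3(BJ)/def2-SVP in the gas phase.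

B: Last, go to the product end of the stretch and look once again at C4 and its two carbon partners.

A: Close to that end, at 98% of the stretch of the path in which the bonds change the electronic energy at B3LYP-D3(BJ)/def2-SVP in the gas phase is 4.3 kcal/mol above the minimum at the reactant end of the path, with C4-C5 at 1.57 Å (bond order 0.97), C4-C1 at 2.23 Å (0.05).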